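Bonds to make and break, by label, in `O=C1CC[N+:6](=[CH2:8])[N-:3]1.Br[C:1]#[CH:9]>>O=C1CC[N:6]2[CH2:8][CH:9]=[C:1](Br)[N:3]12`: C8-C9 and N3-C1 form, no bond is lost outright, and C8-N6 drops to a single bond.

The step drawn here, read from left to right, is a 1,3-dipolar cycloaddition of an azomethine imine to an alkyne.

Left side, the azomethine imine: a five-membered ring of N6, N3, a carbonyl carbon and two methylene carbons. N6 carries the positive formal charge and a double bond to C8, an exocyclic methylene end outside the ring. N3 carries the negative formal charge and is bonded to the carbonyl carbon. Left side, the alkyne: a two-carbon molecule with bromine on C1 and hydrogen on C9, joined by a triple bond. In the product, C9-C1 is a double bond.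

Right side: one neutral bicyclic molecule, with two five-membered rings sharing the nitrogen-nitrogen bond. The new ring runs N6, C8, C9, C1, N3. Both formal charges are gone. C8 keeps its two hydrogens, now as a ring methylene. C9 keeps its one hydrogen. The bromine stays on C1, which is the alkene carbon attached to N3, the nitrogen that also bears the carbonyl carbon.

The comparison is of electronic energies in the gas phase; the two levels differ in how the energy is computed, not in the structures: the geometries are those of B3LYP-D3(BJ)/def2-SVP; each reaction energy is taken between the separate, relaxed molecules of the two sides.

At B3LYP-D3(BJ)/def2-SVP this step's reaction energy is -62.4 kcal/mol; at B3LYP-D3(BJ)/def2-TZVP it is -53.7 kcal/mol: a shift of +8.7 kcal/mol.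

Over 448 counted steps of this class, the shift has its median at +9.2 kcal/mol; +8.2 kcal/mol to +10.2 kcal/mol holds eight of ten; among those counted, this step lies inside that span.

For a further step of this class, the reaction energy at B3LYP-D3(BJ)/def2-TZVP is estimated as the one at B3LYP-D3(BJ)/def2-SVP plus 9.2 kcal/mol, give or take 1.0 kcal/mol (how far that span reaches from its median); what the margin covers is the shift's spread among the counted steps, not the error of either level.

This step by the rule: -62.4 kcal/mol plus 9.2 kcal/mol comes to -53.2 kcal/mol, against -53.7 kcal/mol at B3LYP-D3(BJ)/def2-TZVP; the difference, 0.5 kcal/mol, is inside the margin; the rule aside, 8.7 kcal/mol separates the value at B3LYP-D3(BJ)/def2-SVP from the value at B3LYP-D3(BJ)/def2-TZVP.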